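I start from the drawing: `C[Si](C)(C)[C:9]1=[N:8][C@@H:3](C)[CH2:2]1>>C[Si](C)(C)[C:9](=[CH2:2])/[N:8]=[CH:3]/C`. A trimethylsilyl group sits on C9, the ring carbon with the double bond to N8. A methyl group and one hydrogen sit on C3, the neighbour of N8 on the other side. C2 is a plain methylene between C9 and C3. The reactant holds a ring of four atoms. The product holds no ring. The step drawn here, read from left to right, is a four-electron ring opening of a 1-azetine.

I list the changes. C2-C3 breaks. C2-C9 rises to a double bond. N8-C3 rises to a double bond. C9-N8 drops to a single bond. So one bond breaks and three others change order.

Now my questions. How long is C2-C3 at the saddle point? How far have the other three bonds moved by then? Where does that point lie between the two ends?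

I take the breaking bond. The optimised structures have a C2-C3 distance of 1.56 Å at the reactant end of the path and a C2-C3 distance of 2.09 Å at the transition state. Next I need bond orders. By bond order is meant the Wiberg bond order in the IAO basis, by charge the IAO charge, at B3LYP-D3(BJ)/def2-SVP. C2-C3 stands at 42% of its change in bond order at the transition state. The saddle point carries a bond order of 0.59 for C2-C3. Beside it stand a bond order of 1.32 for C2-C9, a bond order of 1.32 for N8-C3 and a bond order of 1.57 for C9-N8. The saddle point is central. The path runs in one stage.

What happens to the charge at the two ends of the breaking bond? I compare both points. The reactant has C2 with a charge of -0.29 e at the reactant end of the path and C3 with a charge of 0.02 e. The saddle point has C2 with a charge of -0.35 e at the transition state and C3 with a charge of 0.05 e.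

How high is the climb? The level is ωB97M-V/def2-TZVP//B3LYP-D3(BJ)/def2-SVP in the gas phase and the energies are given in enthalpy, unless something else is named; a barrier is counted from the minimum at the reactant end of the path. The calculation gives a barrier of 32.4 kcal/mol in enthalpy above the minimum at the reactant end of the path at ωB97M-V/def2-TZVP//B3LYP-D3(BJ)/def2-SVP in the gas phase. Where does the step end? The open chain closes the path with a reaction energy in enthalpy between the minima at the two ends of the path at ωB97M-V/def2-TZVP//B3LYP-D3(BJ)/def2-SVP in the gas phase that comes to -6.5 kcal/mol.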